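How high is the barrier when the saturated ring of this molecule begins to move? The answer starts with the drawing. Here is the molecule: `CNc1nc(-n2cnc(C)n2)nc([NH:3][C:4]2([C:1]#N)[CH2:6][CH2:8][CH2:5][CH2:2][CH2:7]2)n1`

A triazine ring forms the aromatic core. It carries a methylamino group, a methyl-bearing triazole joined through a ring nitrogen, and the bridging nitrogen N3. That nitrogen links the core to C4, a quaternary carbon of a cyclohexane ring, and C4 also holds the nitrile carbon C1.

The source of both geometries and energies is OrbMol v2, which is a neural network potential.

The moving part runs C4-C6-C8-C5-C2-C7 and returns to C4. Apart from C4, each of these ring atoms is a methylene carbon with only hydrogens attached, and all the substituents of the ring meet at C4. The triazine and the triazole lie outside the moving part, attached to it through N3.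

The motion is a cyclohexane ring leaving its chair.

The drawing leaves several matters open. Which group at C4 stands along the ring axis in the starting chair, and which points outward? Does the ring start from the lower of its chairs? What shape does the ring reach at the end of the step? How much pucker does it carry along the way?

The chair is the one in which N3 on C4 is axial and C1 on C4 is equatorial. Whether this chair is the lower of the two was not computed. A chair lies at the start and a twist-boat at the end. At the saddle point the total pucker of the ring comes to 0.60 Å; it is 0.58 Å in the chair and 0.78 Å in the twist-boat.

The potential aims to copy ωB97M-V with def2-TZVPD.

The energies belong to this same path, from the drawn chair onward.

Gas-phase electronic energy is meant, counted from the starting minimum.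

The step from the chair takes a climb of 9.9 kcal/mol to the saddle point.

The barrier comes from one starting conformer.

The end lies 5.7 kcal/mol above the start. That leaves 4.2 kcal/mol for the reverse step.

This is the first leg of a ring inversion; the way on to the other chair was not computed.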